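What a forecaster could see in this case was the drawn reaction and its list of changing bonds; what it could not see was any number from the calculation. The reaction as drawn is `CCC(=O)[C:2]1=[C:3](C)[C@@H:8]2CC[C@H:4]1[C:7]2=[O:5]>>CCC(=O)[C:2]1=[CH:4]CC[CH:8]=[C:3]1C.[C-:7]#[O+:5]`. The step drawn here, read from left to right, is a cheletropic loss of carbon monoxide from a cyclic ketone to a diene.

The reactant is bicyclic, with a six-membered carbon ring spanned by a one-carbon carbonyl bridge. C7 carries O5 and is bonded to both C4 and C8. C2 bears the propanoyl group, and C3 bears a methyl group. Across the step, C8-C7 and C4-C7 break, C8-C3 and C2-C4 rise to double bonds, and C3-C2 drops to a single bond. C7-O5 becomes the triple bond of carbon monoxide, and the six-membered ring remains as the diene.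

The forecaster reasoned that the new triple bond would drive the loss of carbon monoxide, and it inferred its barrier from that drive. The two bridge bonds were the next concern. The forecaster reasoned that C4 and C8 would become electron-deficient as C7 left with its lone pair. It judged such deficiency less comfortable at C4 beside the acyl-bearing C2 than at C8 beside the methyl-bearing C3, a ranking that is probably backwards, since allylic resonance spreads a deficiency at C4 onto the methyl-bearing carbon and one at C8 onto the acyl-bearing carbon. On the forecaster's ranking, C8-C7 should be longer than C4-C7 at the transition state. The forecaster pictured both bonds as partly broken there and concluded that the transition state should be central.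

The discussion now turns to what the calculation gives for the energetics of the step. Energies are given in free energy (low modes after Grimme, 1 M) at ωB97M-V/def2-TZVP//B3LYP-D3(BJ)/def2-SVP in the gas phase, unless something else is named, and a barrier is counted from the reactant at its lowest located minimum. The overall balance of the step comes to a reaction energy of -2.0 kcal/mol in free energy (low modes after Grimme, 1 M) between the separate, relaxed molecules of the two sides at ωB97M-V/def2-TZVP//B3LYP-D3(BJ)/def2-SVP in the gas phase. For the height of the step, keeping the structures of the saddle point and of the minima on both sides as B3LYP-D3(BJ)/def2-SVP gave them, the barrier in free energy (low modes after Grimme, 1 M) above the reactant at its lowest located minimum in the gas phase is 33.3 kcal/mol at B3LYP-D3(BJ)/def2-SVP, 32.6 kcal/mol at B3LYP/6-31G(d), 37.6 kcal/mol at PBE0-D3(BJ)/def2-TZVP, 38.7 kcal/mol at ωB97X-D/def2-TZVP and 36.3 kcal/mol at ωB97M-V/def2-TZVP. The blind forecast of 20.0 kcal/mol for the barrier in free energy (low modes after Grimme, 1 M) above the reactant at its lowest located minimum at ωB97M-V/def2-TZVP//B3LYP-D3(BJ)/def2-SVP in the gas phase was 16.3 kcal/mol too low.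

The geometry comes next. The bridge is anchored by C8-C7 at 1.55 Å at the reactant end of the path and C4-C7 at 1.54 Å. The optimised saddle point has C8-C7 at 2.20 Å at the transition state. The forecast of 2.25 Å for C8-C7 was 0.05 Å too long, which counts as a hit. The partner bond in that structure shows C4-C7 at 2.04 Å. The forecast of 2.05 Å for C4-C7 was 0.01 Å too long, which counts as a hit.

The saddle point carries a single imaginary frequency of 487i cm-1, and along the path the bonds change in one stage. As for the motion across it, C8-C7 makes up 35% of the stretching of the two breaking bonds in the imaginary mode, and C4-C7 makes up 65% of the stretching of the two breaking bonds in the imaginary mode.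

Distances alone leave the electronic reorganisation open, and the remaining evidence concerns the bonding itself. By bond order is meant the Wiberg bond order in the IAO basis, by charge the IAO charge, at B3LYP-D3(BJ)/def2-SVP. The two bridge bonds carry a bond order of 0.33 for C8-C7 at the transition state and a bond order of 0.42 for C4-C7. Within the ring, the saddle point has a bond order of 1.43 for C8-C3, a bond order of 1.32 for C2-C4 and a bond order of 1.29 for C3-C2. The departing carbonyl unit has a bond order of 2.24 for C7-O5. Placed on the scale from reactant to product, C8-C7 stands at 64% of its change in bond order, and C4-C7 stands at 54% of its change in bond order. On average the two breaking bonds stand at 59% of their change in bond order. The blind forecast that the transition state would be central holds: this is a central transition state.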